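The bonds you have to make and break carry the labels of this reaction, `N[CH2:8][C:6](=O)[O:5][CH:1]=O>>N[CH2:8][CH:1]=O.O=[C:6]=[O:5]`: C8-C1 forms, C8-C6 breaks and C1-O5 breaks. A carbon-carbon bond forms, a carbon-carbon bond breaks, a carbon-oxygen bond breaks and a carbon-oxygen single bond becomes a double bond: this pattern the step shares with the other members of its class, steps that start from one molecule, all from two public data sets, all recomputed alike. Membership goes by the changing bonds and by which of them share an atom, not by what else the molecule bears; the largest member has 10 non-hydrogen atoms. What are you looking at in the reactant, `N[CH2:8][C:6](=O)[O:5][CH:1]=O`? You have an open chain with no ring in it. Start at C8, a methylene carbon with two hydrogens and the amino group. C8 is bonded to C6, a carbonyl carbon, and C6 is bonded to O5. O5 bridges over to C1, another carbonyl carbon, which carries one hydrogen. With O5 between two carbonyl carbons, the reactant is a mixed anhydride. And what comes out? One molecule gives two. You get carbon dioxide, `O=[C:6]=[O:5]`, made of C6, its carbonyl oxygen and O5, and C6-O5 rises to a double bond. You also get aminoacetaldehyde, `N[CH2:8][CH:1]=O`, and what is new in it is that C8 now bears C1 in place of C6, while C1 bears C8 in place of O5. Where do the four reacting atoms meet? At the saddle point C8, C6, O5 and C1 form a ring of four atoms. The geometries come from B3LYP-D3(BJ)/def2-SVP; the barriers, electronic energies in the gas phase, count from the minimum at the reactant end of the path. -1.0 kcal/mol: by so much this step's barrier moves from B3LYP/def2-SVP, 72.6 kcal/mol, to B3LYP-D3(BJ)/def2-SVP, 71.6 kcal/mol. The 107 steps of its class computed alike show -1.2 kcal/mol in the median for that change, eight of ten between -2.2 kcal/mol and -0.3 kcal/mol: this step lies inside that span. For a next step computed alike expect the barrier at B3LYP-D3(BJ)/def2-SVP within 1.0 kcal/mol of its barrier at B3LYP/def2-SVP plus the class's median: eight of ten or more of the counted steps lay inside. For this step the sum of 72.6 kcal/mol and the median is 71.4 kcal/mol; the barrier at B3LYP-D3(BJ)/def2-SVP is 71.6 kcal/mol, 0.2 kcal/mol away, within the allowance; without the median the distance is 1.0 kcal/mol. This step is one of the 107 steps counted.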